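Let us put on the board what the forecaster could see, and what not. It had the two drawings, `C[C:3](C)=[C:6](N)[N:4](C)[CH3:2]` and `C[C:3](C)(/[C:6](N)=[N:4]/C)[CH3:2]`, the list of bonds that change, the level and the medium. It had no number from the calculation.

We read the drawings ourselves to begin with. In the reactant the methyl carbon C2 sits on N4, N4 is bonded to C6, and C6 is doubly bonded to C3, which carries two methyl groups. C6 also carries an amino group. In the product C2 is bonded to C3, which now has three methyl groups, and C6 is doubly bonded to N4. So C2-C3 forms and C2-N4 breaks. C6-C3 drops to a single bond, and N4-C6 rises to a double bond. The four reacting atoms C2, C3, C6 and N4 make a ring of four at the transition state.

Now the reasoning from the drawings alone. The forecaster reasoned that a methyl group shifting over a three-atom frame would be a poor process in one stage. It reasoned that the methyl carbon would have to bridge two atoms that hang on the same carbon, so that both partial bonds should be long. The forecaster pictured the methyl group as close to flat and inverted at that point. It thought that nothing on the frame would help, and that the amino group on the middle carbon could not bring the two ends closer. The barrier was therefore expected to be high, although the forecaster expected the product to lie below the reactant. The forecaster pictured the breaking bond as stretched beyond its normal length, and it expected the forming bond to be somewhat longer than the breaking one. With the two partial bonds expected to be alike in length, the forecaster judged the transition state central.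

Then we turn to the calculation, geometry before energy. The saddle point shows lengths of 2.40 Å for C2-C3 and 2.04 Å for C2-N4 at the transition state. For what follows, bond orders are Wiberg bond orders in the IAO basis and charges are IAO charges, at B3LYP-D3(BJ)/def2-SVP on the data set's geometries. On how much each bond has changed: C2-C3 has made 41% of its change in bond order at the transition state, and C2-N4 has made 55% of its change in bond order. The calculation gives a C2-C3 bond order of 0.42 and a C2-N4 bond order of 0.46. In the frame it gives an N4-C6 bond order of 1.51 and a C6-C3 bond order of 1.14. The charges it gives are -0.31 e on C2, -0.28 e on N4 and -0.15 e on C3.

Now we need energies, and a convention for them: energies are given in electronic energy at B3LYP-D3/TZVP in the gas phase, unless something else is named, and a barrier is counted from the reactant as the data set optimised it on its own. The RGD1 data set reports no path followed from this saddle point at a DFT level; it assigned the saddle point to this reaction with a trained classifier; the energies, at B3LYP-D3/TZVP, are the set's own, and the bond orders and charges are ours, at B3LYP-D3(BJ)/def2-SVP on the set's geometries. For the climb the calculation gives a barrier of 73.3 kcal/mol in electronic energy at B3LYP-D3/TZVP in the gas phase (above the reactant as the data set optimised it on its own). Between the two sides it gives a -18.9 kcal/mol reaction energy in electronic energy at B3LYP-D3/TZVP in the gas phase (between the molecules of the two sides, each as the data set optimised it on its own). For the way back it gives a reverse barrier in electronic energy at B3LYP-D3/TZVP in the gas phase (above the product as the data set optimised it on its own) that comes to 92.2 kcal/mol.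

Item by item, then. On the forming bond: the blind forecast of 2.15 Å for C2-C3 at the transition state was 0.25 Å too short. On the breaking bond: the forecast of 2.00 Å for C2-N4 was 0.04 Å too short, which counts as a hit. On the look of the saddle point: the blind forecast that the transition state would be central holds: the transition state is central. On the height: the blind forecast of 46.0 kcal/mol for the barrier in electronic energy at B3LYP-D3/TZVP in the gas phase (above the reactant as the data set optimised it on its own) was 27.3 kcal/mol too low.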